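`Cl[C:7](=[CH2:5])[CH:3]=[O:2].C1C[CH:6]=[CH:9]1`

Two bonds have to be made here: C5-C9 forms and O2-C6 forms. No bond is broken outright. The partners are `Cl[C:7](=[CH2:5])[CH:3]=[O:2]` and `C1C[CH:6]=[CH:9]1`, and the whole change reads `Cl[C:7](=[CH2:5])[CH:3]=[O:2].C1C[CH:6]=[CH:9]1>>Cl[C:7]1=[CH:3][O:2][C@@H:6]2CC[C@@H:9]2[CH2:5]1`.

Following the drawn structures, the carbon chain of the chloro enal supplies C5, C7, C3 and O2. Cyclobutene supplies its two alkene carbons, C6 and C9. C5-C7 drops to a single bond, and so does C3-O2. C7-C3 rises to a double bond. C9-C6 drops to a single bond and stays part of the four-membered ring. The product `Cl[C:7]1=[CH:3][O:2][C@@H:6]2CC[C@@H:9]2[CH2:5]1` therefore carries a new six-membered ring with one oxygen in it, joined to the cyclobutane along the bond shared by both rings, and the chlorine remains on C7.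

At the saddle point the reacting atoms form a ring of six atoms, and its shape is endo. The saddle point and the minima on both sides were optimised at B3LYP-D3(BJ)/def2-SVP; every other level is a single point on those structures.

What does a synthetic chemist want to know from this? How high is the barrier, and how far does the number depend on the level that is named beside it? A word on conventions comes before any energy: the level is B3LYP-D3(BJ)/def2-SVP in the gas phase and the energies are given in electronic energy, unless something else is named; a barrier is counted from the separated molecules.

The shifts come before the barriers. Keeping the same basis set and changing the functional, in electronic energy in the gas phase, the change from B3LYP-D3(BJ)/def2-SVP to PBE0-D3(BJ)/def2-SVP//B3LYP-D3(BJ)/def2-SVP lowers the barrier, counted from the separated molecules, by 1.9 kcal/mol. Keeping the name of the functional and taking the other basis set, in electronic energy in the gas phase, the change from B3LYP-D3(BJ)/def2-SVP to B3LYP-D3(BJ)/def2-TZVP//B3LYP-D3(BJ)/def2-SVP raises the barrier, counted from the separated molecules, by 3.6 kcal/mol. Next in the series, in electronic energy in the gas phase, the change from B3LYP-D3(BJ)/def2-SVP to M06-2X/def2-TZVP//B3LYP-D3(BJ)/def2-SVP raises the barrier, counted from the separated molecules, by 6.2 kcal/mol. For the remaining level, in electronic energy in the gas phase, the change from B3LYP-D3(BJ)/def2-SVP to ωB97X-D/6-311+G(d,p)//B3LYP-D3(BJ)/def2-SVP raises the barrier, counted from the separated molecules, by 5.5 kcal/mol.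

Now the barriers themselves, in the same order. The geometry's own level yields a barrier in electronic energy above the separated molecules at B3LYP-D3(BJ)/def2-SVP in the gas phase that comes to 11.9 kcal/mol. The single point that follows has a barrier in electronic energy above the separated molecules at PBE0-D3(BJ)/def2-SVP//B3LYP-D3(BJ)/def2-SVP in the gas phase that comes to 10.1 kcal/mol. Then comes a barrier in electronic energy above the separated molecules at B3LYP-D3(BJ)/def2-TZVP//B3LYP-D3(BJ)/def2-SVP in the gas phase that comes to 15.5 kcal/mol. The calculation next finds a barrier in electronic energy above the separated molecules at M06-2X/def2-TZVP//B3LYP-D3(BJ)/def2-SVP in the gas phase that comes to 18.1 kcal/mol. The series closes with a barrier in electronic energy above the separated molecules at ωB97X-D/6-311+G(d,p)//B3LYP-D3(BJ)/def2-SVP in the gas phase that comes to 17.4 kcal/mol.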